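Problem. Methanol and an N-hydroxy-N-methyl triazene exchange partners: `C[OH:5].[H]/N=[N:2]/[N:4](C)O>>C[NH:4]O.[H]/N=[N:2]\[O:5]C`. How high is the barrier, and where between the two sides does the transition state lie? The RGD1 data set gives the saddle point and the energies: electronic energies at B3LYP-D3/TZVP in the gas phase, each side as the set optimised it, each molecule on its own. Ours, on the set's geometries, are the bond orders (Wiberg, IAO basis) and the IAO charges, at B3LYP-D3(BJ)/def2-SVP. The set assigned the saddle point to this reaction with a trained classifier, and it reports no path followed from it at a DFT level.

Solution. What has to be known at the outset is which bonds change. In the reactants H5 is bonded to O5, and N2 is bonded to N4, the nitrogen that bears the methyl and the hydroxyl group. In the products the former H5 is bonded to N4 and N2 to O5. So N4-H5 forms, N2-O5 forms, O5-H5 breaks and N4-N2 breaks. The four reacting atoms make a ring of four atoms at the transition state.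

What would one say without a computer? The forecaster reasoned that neutral methanol is a weak nucleophile and that N2 is a poor electrophile with a lone pair of its own. It reasoned that N4 is weakly basic, and it expected no help from a second molecule in handing over the proton. The weak bond between the two nitrogens should ease the cost somewhat, in the forecaster's view. The forecaster pictured H5 between the two heteroatoms with both distances stretched, somewhat closer to the nitrogen.

How high, then? The computed saddle point stands at a barrier above the separate reactants that comes to 43.7 kcal/mol. The blind forecast of 50.0 kcal/mol for the barrier came out 6.3 kcal/mol too high. The other direction has a reverse barrier above the separate products that comes to 33.3 kcal/mol, and the two sides differ by a reaction energy that comes to 10.5 kcal/mol.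

Where is the proton? The optimised structure has N4-H5 at 1.10 Å at the transition state and O5-H5 at 1.44 Å. On the nitrogen side: the forecast of 1.25 Å for N4-H5 came out 0.15 Å too long, which counts as a hit. The forecast of 1.27 Å for O5-H5 came out 0.17 Å too short.

How far has each bond come? For the proton pair, N4-H5 has made 70% of its change in bond order, and O5-H5 has made 72% of its change in bond order. For the heavy atoms, N4-N2 has made 61% of its change in bond order, and N2-O5 has made 28% of its change in bond order. Over the whole ring, the four forming and breaking bonds have made 58% of their change in bond order on average, and the saddle point is central.

In short: a barrier of 43.7 kcal/mol above the separate reactants at B3LYP-D3/TZVP; a central transition state.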